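`c1ccc([C:8]#[N+:2][S-:1])cc1.C1CC1[CH:9]=[CH2:4]`

You asked: how high is the barrier of this step, when one saddle point seems to carry so many different numbers?

Start with what sits where. C8 carries a phenyl group and is bonded to N2, and N2 is bonded to S1. On the other partner, C9 carries a cyclopropyl group, and C4 is the bare methylene end of the double bond. The step as drawn is `c1ccc([C:8]#[N+:2][S-:1])cc1.C1CC1[CH:9]=[CH2:4]>>c1ccc([C:8]2=[N:2][S:1][CH2:4][C@H:9]2C2CC2)cc1`. Two bonds form: C8-C9 and S1-C4. C9-C4 drops to a single bond, and C8-N2 drops to a double bond. The product carries a five-membered ring.

The step drawn here, read from left to right, is a 1,3-dipolar cycloaddition of a nitrile sulfide to an alkene.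

Before any calculation, what might one say from these structures alone? The forecaster reasoned that this dipole was fragile, with a weak nitrogen-sulfur bond and a high-lying filled orbital. It reasoned that such a dipole should be very reactive toward ordinary alkenes. The barrier should then sit beneath that of more stabilized dipoles. The forecaster argued that two strong sigma bonds would replace two pi bonds. The unstable dipole should also make the reaction strongly exothermic.

To put a figure on the climb we need a convention, and here the level is ωB97M-V/def2-TZVP//B3LYP-D3(BJ)/def2-SVP in the gas phase, energies are told in electronic energy and a barrier is measured from the separated molecules, save where something else is named. The calculation yields a barrier of 10.8 kcal/mol in electronic energy above the separated molecules at ωB97M-V/def2-TZVP//B3LYP-D3(BJ)/def2-SVP in the gas phase. The blind forecast of 11.0 kcal/mol for the barrier in electronic energy above the separated molecules at ωB97M-V/def2-TZVP//B3LYP-D3(BJ)/def2-SVP in the gas phase turned out 0.2 kcal/mol too high, which counts as a hit.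

That is one answer to your question, and the saddle point can be described in other kinds of energy. Zero-point energy is the vibrational energy that a molecule keeps even at the absolute zero of temperature. Including it brings us to a barrier of 11.6 kcal/mol in electronic energy with zero-point energy above the separated molecules at ωB97M-V/def2-TZVP//B3LYP-D3(BJ)/def2-SVP in the gas phase.

Enthalpy is the next kind to look at. Here we find a barrier of 11.2 kcal/mol in enthalpy above the separated molecules at ωB97M-V/def2-TZVP//B3LYP-D3(BJ)/def2-SVP in the gas phase.

Now take free energy. The first value to note is a barrier of 23.8 kcal/mol in free energy (harmonic, 1 atm) above the separated molecules at ωB97M-V/def2-TZVP//B3LYP-D3(BJ)/def2-SVP in the gas phase.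

What happens when the low modes are handled differently? The calculation then arrives at a barrier of 24.7 kcal/mol in free energy (low modes after Grimme, 1 atm) above the separated molecules at ωB97M-V/def2-TZVP//B3LYP-D3(BJ)/def2-SVP in the gas phase.

The standard state is the remaining choice. Changing it leads to a barrier of 22.8 kcal/mol in free energy (low modes after Grimme, 1 M) above the separated molecules at ωB97M-V/def2-TZVP//B3LYP-D3(BJ)/def2-SVP in the gas phase.

So much for the kind of energy. What about the method itself, with the structures left untouched? With the saddle point and the minima on both sides kept as optimised at B3LYP-D3(BJ)/def2-SVP, the barrier in electronic energy above the separated molecules in the gas phase comes to 7.0 kcal/mol at B3LYP-D3(BJ)/def2-SVP, 8.3 kcal/mol at PBE0-D3(BJ)/def2-TZVP, 11.4 kcal/mol at ωB97X-D/6-311+G(d,p), 9.9 kcal/mol at ωB97X-D/def2-SVP and 10.8 kcal/mol at ωB97M-V/def2-TZVP.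

Where does the step lead once the saddle point is passed? The path ends with a reaction energy of -43.6 kcal/mol in electronic energy between the minima at the two ends of the path at ωB97M-V/def2-TZVP//B3LYP-D3(BJ)/def2-SVP in the gas phase. The full step has a reaction energy of -50.6 kcal/mol in electronic energy between the separate, relaxed molecules of the two sides at ωB97M-V/def2-TZVP//B3LYP-D3(BJ)/def2-SVP in the gas phase. The blind forecast of -50.0 kcal/mol for the reaction energy in electronic energy between the separate, relaxed molecules of the two sides at ωB97M-V/def2-TZVP//B3LYP-D3(BJ)/def2-SVP in the gas phase turned out 0.6 kcal/mol too high, which counts as a hit.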